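`CO[C:2](C)=[C:4]=O.CCC[CH:1]=[O:5]>>CCC[C@H:1]1[C@:2](C)(OC)[C:4](=O)[O:5]1`

`CO[C:2](C)=[C:4]=O.Fc1cc(F)cc([CH:1]=[O:5])c1>>CO[C@:2]1(C)[C:4](=O)[O:5][C@H:1]1c1cc(F)cc(F)c1`

Read from left to right, both reactions drawn here are of one class: each is a [2+2] cycloaddition of a ketene with a carbonyl compound to a beta-lactone.

The single change between the two structures: the group on C1 is propyl in the propyl member and 3,5-difluorophenyl in the 3,5-difluorophenyl member. Everything else in the drawings is shared. Both members start from one ketene, with C4 as its central carbon, double-bonded to its own oxygen and to C2. C2 carries a methyl group and a methoxy group. The partner is an aldehyde: C1 is the carbonyl carbon, O5 the carbonyl oxygen, and C1 also carries one hydrogen. In the propyl member this aldehyde is butanal, with a straight three-carbon chain on C1. In the 3,5-difluorophenyl member a benzene ring stands on C1, with two fluorine atoms at the ring positions meta to the point of attachment. The varied group is bonded directly to C1, an atom that takes a new bond; the fluorine atoms are out on the ring, away from the reacting atoms. C2-C1 forms and C4-O5 forms. C2-C4 drops to a single bond, and C1-O5 drops to a single bond. No bond breaks as drawn. C4 keeps its own oxygen as a carbonyl group. Each product is a beta-lactone, a four-membered ring of three carbons and one oxygen. The ring runs through C1, C2, C4 and O5. C2 keeps its methyl and methoxy groups, C1 keeps its hydrogen and the varied group, and both carbons are drawn as stereocentres.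

A barrier means, for both members, the height above the separated molecules; no lower barrier is named where the two lie within 1.0 kcal/mol; electronic energy and the gas phase apply to every barrier here; both levels use one set of geometries, optimised at B3LYP-D3(BJ)/def2-SVP.

For the propyl member the barrier at B3LYP-D3(BJ)/def2-SVP is 10.9 kcal/mol, for the 3,5-difluorophenyl member it is 8.7 kcal/mol; between the two lies a gap of 2.2 kcal/mol, the 3,5-difluorophenyl member being the lower.

The propyl member's barrier stands at 13.9 kcal/mol and the 3,5-difluorophenyl member's at 11.7 kcal/mol at B3LYP-D3(BJ)/def2-TZVP, a gap of 2.2 kcal/mol with the 3,5-difluorophenyl member as the lower.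

Between B3LYP-D3(BJ)/def2-SVP and B3LYP-D3(BJ)/def2-TZVP the two barriers move by +3.0 kcal/mol (the propyl member) and +3.0 kcal/mol (the 3,5-difluorophenyl member); the gap, the 3,5-difluorophenyl member's barrier less the propyl member's, stays at -2.2 kcal/mol: unchanged to the tenth.

For the 461 pairs counted in this class, which 357 reactions make up, the sizes of the moves have these medians: 2.8 kcal/mol for a barrier, 0.4 kcal/mol for a gap; for eight of ten gaps the move is 0.8 kcal/mol or less; of the 338 pairs whose gap is called at B3LYP-D3(BJ)/def2-SVP, the order at B3LYP-D3(BJ)/def2-TZVP is the same in 323, the reverse in none and too close to call in 15; the count takes in this pair too.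

When a further pair of the class is taken up, the gap at B3LYP-D3(BJ)/def2-TZVP is usually found within 0.8 kcal/mol of the gap at B3LYP-D3(BJ)/def2-SVP; against a gap's 0.4 kcal/mol, a barrier's own median move is 2.8 kcal/mol: twice as much or more; these numbers are on the change of level alone, not on how true either level is.

Here the gap moves by 0.0 kcal/mol, which is within the allowance of 0.8 kcal/mol; and the order stands: the lower barrier is the 3,5-difluorophenyl member's at B3LYP-D3(BJ)/def2-SVP and at B3LYP-D3(BJ)/def2-TZVP.

How often such an estimate holds was counted on some computed cases of the class; for further cases it may hold less often.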